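The ylide `CC(=O)/[CH:7]=[N+:9](\C)[CH2-:2]` carries an acetyl group on C7 and a methyl group on N9, and its other end, C2, is a bare methylene with the formal negative charge. N9 stands between C7 and C2 and bears the formal positive charge. This ylide is the same in both members of the pair. The alkene partner is `C[CH:1]=[CH2:8]` in the methyl member and `CC(=O)O[CH:1]=[CH2:8]` in the acetoxy member. In each alkene, C1 bears the varied group and C8 is the unsubstituted terminal carbon. The reaction of the methyl member is drawn as `CC(=O)/[CH:7]=[N+:9](\C)[CH2-:2].C[CH:1]=[CH2:8]>>CC(=O)[C@H:7]1[N:9](C)[CH2:2][C@H:1](C)[CH2:8]1`, and the acetoxy member leads in the same way to `CC(=O)O[C@H:1]1[CH2:8][C@H:7](C(C)=O)[N:9](C)[CH2:2]1`. Each product is a five-membered ring holding one nitrogen. Two bonds form, C7-C8 and C2-C1. The one change in the pair therefore stands directly on an atom that gains a bond, and in the acetoxy member that atom is attached to oxygen.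

The forecaster reasoned from the structures alone that the acetyl group would pull electron density toward C7 and leave C2 as the nucleophilic end. It reasoned that the oxygen of the acetoxy group would push electron density toward C8 and leave C1 electron poor. The forecaster thought that this polarization would suit the ylide: C2 should attack C1, and C8 should close onto C7. The forecaster judged that a methyl group would polarize the alkene much less and that propene should react sluggishly. The forecaster expected the acetoxy member to have the lower barrier by a moderate but clear margin.

Unless something else is named, an energy here is an electronic energy at ωB97M-V/def2-TZVP on geometries from B3LYP-D3(BJ)/def2-SVP in the gas phase and a barrier is counted from the separated molecules. The blind forecast that the acetoxy member would have the lower barrier holds: the barrier in electronic energy above the separated molecules at ωB97M-V/def2-TZVP//B3LYP-D3(BJ)/def2-SVP in the gas phase for the methyl member, 5.0 kcal/mol, is higher than that for the acetoxy member, 3.7 kcal/mol. The size of the gap is the second matter: the blind forecast of 2.5 kcal/mol for the gap by which the acetoxy member would lie below the other, both barriers taken in electronic energy above the separated molecules at ωB97M-V/def2-TZVP//B3LYP-D3(BJ)/def2-SVP in the gas phase, came out 1.2 kcal/mol too large, which counts as a hit. Going from one member to the other, the barrier in electronic energy above the separated molecules at ωB97M-V/def2-TZVP//B3LYP-D3(BJ)/def2-SVP in the gas phase of the acetoxy member lies 1.3 kcal/mol below that of the methyl member.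

The transition states are the next place to look. The transition state of the methyl member is exo with respect to its methyl group and s-cis at the carbonyl group on C7, and that of the acetoxy member is exo with respect to its acetoxy group and s-cis at the same carbonyl group. For what comes now, by bond order is meant the Wiberg bond order in the IAO basis, by charge the IAO charge, at B3LYP-D3(BJ)/def2-SVP. The transition state is early in both members.

The varied group stands on the carbon of the forming bond C2-C1, and that carbon is the atom to ask about. At C1, the charge on C1 at the transition state of the acetoxy member, 0.01 e, is more positive than that at the transition state of the methyl member, -0.15 e. For the other atoms and the forming bonds C2-C1 and C7-C8, the two members are about the same in the mean share of their change in bond order that the two forming bonds have made, the charge on C7, the charge on C2, the charge on C8 and the synchronicity, all at the transition state.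

The step ends at the closed ring, where the methyl member shows a reaction energy of -60.8 kcal/mol in electronic energy between the separate, relaxed molecules of the two sides at ωB97M-V/def2-TZVP//B3LYP-D3(BJ)/def2-SVP in the gas phase for the methyl member. The acetoxy member shows a reaction energy of -61.8 kcal/mol in electronic energy between the separate, relaxed molecules of the two sides at ωB97M-V/def2-TZVP//B3LYP-D3(BJ)/def2-SVP in the gas phase for the acetoxy member.

With the method that supplied the geometries, the barrier in electronic energy above the separated molecules at B3LYP-D3(BJ)/def2-SVP in the gas phase for the methyl member, 1.8 kcal/mol, is higher than that for the acetoxy member, 0.4 kcal/mol.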